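`FC(F)(F)[C:5]#[CH:4].C[S:6][OH:3]>>C[S@@:6](/[CH:4]=[CH:5]/C(F)(F)F)=[O:3]`

`COc1ccc([C:5]#[CH:4])cc1.C[S:6][OH:3]>>COc1ccc(/[CH:5]=[CH:4]/[S@:6](C)=[O:3])cc1`

Each of the two reactions drawn here, read from left to right, is a syn addition of a sulfenic acid to an alkyne over five centres, giving the vinyl sulfoxide.

What stays the same in both reactions is the sulfenic acid, the methyl compound. In the trifluoromethyl member and the 4-methoxyphenyl member alike, S6 carries a methyl group and the oxygen O3, and O3 carries the hydrogen H3. The other partner is a terminal alkyne each time: C4 has its own hydrogen, and C5 has the substituent. The bond changes are also shared. Two bonds form, C5-H3 and C4-S6. One bond breaks, O3-H3. C5-C4 drops to a double bond, and S6-O3 rises to a double bond.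

One group is changed, the group on C5. In the trifluoromethyl member it is a carbon carrying three fluorines. In the 4-methoxyphenyl member it is a benzene ring joined to C5 through one ring carbon, with a methoxy group on the ring carbon opposite. Each group sits directly on an atom that gains a bond, and next to C4, the atom that takes the sulfur. Both products are vinyl sulfoxides: S6 keeps its methyl group and its oxygen and is bonded to C4, while C4 and C5 carry one hydrogen each. The sulfur and the group on C5 are drawn on opposite sides of the double bond.

Both members' barriers are counted from the separated molecules; all barriers here are electronic energies from one level, B3LYP-D3(BJ)/def2-SVP; both media use one set of geometries, optimised in the gas phase; a gap is called only where it is larger than 1.0 kcal/mol.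

The trifluoromethyl member comes to a barrier of 3.3 kcal/mol in the gas phase, the 4-methoxyphenyl member to one of 9.5 kcal/mol: the trifluoromethyl member has the lower barrier, by 6.2 kcal/mol.

In a conductor-like polarizable continuum model of acetonitrile one finds a barrier of 4.8 kcal/mol for the trifluoromethyl member and of 12.2 kcal/mol for the 4-methoxyphenyl member: the trifluoromethyl member has the lower barrier, by 7.4 kcal/mol.

With the change of medium the trifluoromethyl member's barrier moves by +1.5 kcal/mol and the 4-methoxyphenyl member's by +2.7 kcal/mol; the gap between the two, counted as the 4-methoxyphenyl member's barrier less the trifluoromethyl member's, changes from +6.2 kcal/mol to +7.4 kcal/mol, by 1.2 kcal/mol.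

Among 274 counted pairs that 197 reactions of the class form, a barrier's move has a median size of 3.0 kcal/mol, a gap's move one of 0.3 kcal/mol, and eight of ten gaps move by no more than 0.8 kcal/mol; of the 119 pairs with a called gap in the gas phase the order is the same in the conductor-like model of acetonitrile for 99, the other way round for none and too close to call for 20; this pair is one of those counted.

As for a further pair of this class, carry the gap over from the gas phase to the conductor-like model of acetonitrile unchanged and allow 0.8 kcal/mol, which covers eight cases of ten; a single barrier is another matter: its median move, 3.0 kcal/mol, is at least twice the gap's, 0.3 kcal/mol; these numbers are on the change of medium alone, not on how true the continuum model is.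

The gap of this pair moves by 1.2 kcal/mol, which lies beyond the 0.8 kcal/mol that covers eight cases of ten; the trifluoromethyl member has the lower barrier in the gas phase and in the conductor-like model of acetonitrile alike: the order holds.

How often such an estimate holds was counted on some computed cases of the class; for further cases it may hold less often.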